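A: Look at `CCC[NH2+:4][C@]([O-:10])([C@@H](C(O)=O)[C@H](CC(=O)c1ccc(cc1)C(F)(F)F)c1ccccc1Cl)OCC(F)(F)F.c1ccc[c:6](=[O:8])[nH:9]1>>O=C([C@@H]([C@H](CC(=O)c1ccc(C(F)(F)F)cc1)c1ccccc1Cl)[C@]([OH:10])(OCC(F)(F)F)[NH:4]CCC)O.c1[c:6]([n:9]ccc1)[OH:8]`. The forecaster pictured the pyridone lying across the charged adduct in a comfortable cyclic arrangement. It thought that arrangement would need little reorganisation of heavy atoms.

B: What can be read off the drawing itself?

A: In the substrate O10 carries the negative charge and N4 the positive one. H4 sits on N4, and H9 sits on N9 of the pyridone. In the products the former H9 sits on O10 and the former H4 sits on O8, so O10-H9 and H4-O8 form while N4-H4 and N9-H9 break.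

A: As drawn, the step is a proton relay by way of 2-pyridone which converts a zwitterionic tetrahedral adduct into the neutral one.

B: What would pay for moving both hydrogens?

A: The forecaster reasoned that the separated charges would lack any stabilisation in the gas phase. It argued that neutralising them should release a great deal of energy. That release should easily pay for the pyridone tautomerisation. The forecaster judged the alkoxide a very strong base. It also judged the ammonium a strong acid towards the carbonyl oxygen of the pyridone.

B: And what would the barrier be made of?

A: The forecaster expected the barrier to come mainly from compressing the two bridges and coupling the two transfers.

B: What would the saddle point look like?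

A: The forecaster reasoned that so downhill a step should have an early transition state. It expected the alkoxide pull to stretch N9-H9 beyond a normal length. The forecaster expected H9 near the middle of its bridge and slightly closer to N9 than to O10.

B: Now the calculation. What stands behind its numbers?

A: Both geometries and energies rest on a neural network potential named OrbMol v2. Values are gas-phase electronic energy, measured from the starting minimum; at the reactant end the molecules form a single complex. One conformer and arrangement of the partners was followed, and a lower one is not ruled out.

B: What do the two sides of the step come to?

A: This step has a reaction energy of -1.7 kcal/mol between the minima at either end, with the products still together as one complex. At this level, and between these two complexes, the step is less downhill than the forecaster expected.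

B: How high does the barrier lie?

A: The computation gives a barrier that comes to 4.7 kcal/mol. The blind forecast of 3.0 kcal/mol for the barrier lay 1.7 kcal/mol too low.

B: Take H4 next. What are its two contacts?

A: On the nitrogen side the computed structures have N4-H4 at 1.05 Å at the start of the path and N4-H4 measuring 1.13 Å at the saddle. On the oxygen side they have H4-O8 measuring 1.41 Å in the transition state and H4-O8 measuring 1.01 Å at the product end of the path.

B: Is there a second measure for those two bonds?

A: Bond orders are of Wiberg's kind, computed with GFN2-xTB. The computed structure shows an N4-H4 bond order of 0.63 at the saddle and an H4-O8 bond order of 0.25. Within the pyridone there is an O8-C6 bond order of 1.34.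

B: And H9, on the nitrogen side?

A: The bond order there is part of the answer, with an N9-H9 bond order of 0.35. The lengths are N9-H9 measuring 1.05 Å at the path's start and N9-H9 measuring 1.36 Å in the transition state. The guess of 1.22 Å for N9-H9 lay 0.14 Å too short.

B: And on the oxygen side?

A: The computed structure has an O10-H9 bond order of 0.51. The lengths are O10-H9 measuring 1.00 Å at the product end and O10-H9 measuring 1.15 Å at the saddle. The forecast of 1.30 Å for O10-H9 came out 0.15 Å too long. The potential aims to copy ωB97M-V in def2-TZVPD. To agree with DFT on like steps, the energy of the saddle point was lowered by three tenths of a kcal/mol. The electronic energies hold no zero-point energy, and a hydrogen moves in this step.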